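`CC(=O)[N-:5][N+:2](C)=[CH2:6].CS(=O)(=O)/[CH:4]=[CH:7]/C`

Consider first what the drawn structures offer. In the azomethine imine, N5 carries the formal negative charge and an acetyl group, its neighbour N2 carries the formal positive charge and a methyl group, and C6 is a methylene end, doubly bonded to N2. In the alkene, C4 bears a methylsulfonyl group and C7 a methyl group, each carbon also holding one hydrogen. As drawn, the step reads `CC(=O)[N-:5][N+:2](C)=[CH2:6].CS(=O)(=O)/[CH:4]=[CH:7]/C>>CC(=O)[N:5]1[N:2](C)[CH2:6][C@H:7](C)[C@H:4]1S(C)(=O)=O`.

As drawn, from left to right, this step is a 1,3-dipolar cycloaddition of an azomethine imine to an alkene.

Two bonds form: C6-C7 and N5-C4. C6-N2 drops to a single bond, and C7-C4 drops to a single bond. The drawn product is a five-membered ring holding two adjacent nitrogens and three carbons. In that ring N5 keeps the acetyl group and is bonded to N2 and C4, N2 keeps its methyl group, C7 keeps its methyl group, and C4 keeps the methylsulfonyl group. The formal charges on N5 and N2 are gone in the drawn product. The drawing leaves open what the path looks like between these two ends. The path under discussion passes through the exo transition state, with the methylsulfonyl group as the reference group.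

Unless the sentence names something else, read every energy as electronic energy at B3LYP-D3(BJ)/def2-SVP in the gas phase and every barrier as measured from the complex of the two partners. By bond order is meant the Wiberg bond order in the IAO basis.

Where on the path does the transition state lie? The transition state comes at 41% of the stretch of the path in which the bonds change. The atoms to watch at that place are C6 and C7, and N5 and C4. 41% into the stretch of the path in which the bonds change, the electronic energy at B3LYP-D3(BJ)/def2-SVP in the gas phase stands at 8.5 kcal/mol above the complex of the two partners; C6-C7 is 2.10 Å long (bond order 0.44), N5-C4 is 2.26 Å long (0.31). The climb to the transition state comes out as an 8.5 kcal/mol barrier at B3LYP-D3(BJ)/def2-SVP in the gas phase, in electronic energy, above the complex of the two partners. Beside it stands a 12.4 kcal/mol barrier at ωB97M-V/def2-TZVP//B3LYP-D3(BJ)/def2-SVP in the gas phase, in electronic energy, above the complex of the two partners.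

How far have the two forming bonds come at the transition state? Early or late is judged here by the bond orders: on average the two forming bonds have come 35% of their way at the transition state (early under 40%, late over 60%), which makes it early; the place on the way, in per cent of the stretch, is a second measure. Which of C6-C7 and N5-C4 has come further there? At the transition state, C6-C7 is further along than N5-C4. Do the two bonds change together or one after the other? Along the path N5-C4 lags behind C6-C7. Where does each of them reach the middle of its change? C6-C7 reaches half of its change at 44% of the stretch of the path in which the bonds change, and N5-C4 reaches half of its change at 63% of that stretch. The path has a single stage.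

C6-C7 and N5-C4 are the bonds to read once more. 74% into the stretch of the path in which the bonds change, the electronic energy at B3LYP-D3(BJ)/def2-SVP in the gas phase stands at 5.3 kcal/mol below the complex of the two partners; C6-C7 is 1.60 Å long (bond order 0.90), N5-C4 is 1.95 Å long (0.67). At 74% of that stretch the path is not yet at its end: the energy there lies 30.5 kcal/mol above the minimum at the product end of the path. The calculation gives a -35.8 kcal/mol reaction energy at B3LYP-D3(BJ)/def2-SVP in the gas phase, in electronic energy, between the minima at the two ends of the path.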